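`COC(=O)[CH:1]=[N+:7]=[N-:9].FC(F)[C:4]#[CH:5]>>COC(=O)[C@@H:1]1[N:7]=[N:9][CH:5]=[C:4]1C(F)F`

`[CH2:1]=[N+:7]=[N-:9].FC(F)[C:4]#[CH:5]>>FC(F)[C:4]1=[CH:5][N:9]=[N:7][CH2:1]1`

As drawn, from left to right, either reaction is a 1,3-dipolar cycloaddition of a diazo compound to an alkyne.

Both reactions use the same alkyne, a terminal one: C4 carries a difluoromethyl group, C5 carries a hydrogen, and C4-C5 is the triple bond. Both also use the same working part of the diazo compound, the chain C1, N7, N9, with N7 in the middle and N9 at the end. Two new bonds form in each reaction: C1-C4 joins the carbon of the diazo compound to the substituted alkyne carbon, and N9-C5 joins the end nitrogen to the alkyne carbon that bears hydrogen. C1-N7 drops to a single bond, and C4-C5 drops to a double bond. No bond breaks as drawn, and no atom leaves. The one change lies on C1, an atom of the new bond C1-C4. In the methoxycarbonyl member, the diazo compound is methyl diazoacetate: C1 holds a methoxycarbonyl group and one hydrogen. In the hydrogen member, it is diazomethane: that group is replaced by a hydrogen, and C1 holds two hydrogens. Each product is a five-membered ring of C1, N7, N9, C5 and C4, with the difluoromethyl group on C4. C1 is a saturated ring carbon, and the methoxycarbonyl member's product has it drawn as a stereocentre.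

For either member a barrier is the height above the separated molecules; the numbers compared are electronic energies in the gas phase; both levels use one set of geometries, optimised at B3LYP-D3(BJ)/def2-SVP; no lower barrier is named where the two lie within 1.0 kcal/mol.

At M06-2X/def2-TZVP the barrier is 17.7 kcal/mol for the methoxycarbonyl member and 11.5 kcal/mol for the hydrogen member; between the two lies a gap of 6.2 kcal/mol, the hydrogen member being the lower.

At ωB97M-V/def2-TZVP one finds a barrier of 16.0 kcal/mol for the methoxycarbonyl member and of 10.7 kcal/mol for the hydrogen member; the hydrogen member's is the lower by 5.3 kcal/mol.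

Set against M06-2X/def2-TZVP, ωB97M-V/def2-TZVP moves the methoxycarbonyl member's barrier by -1.7 kcal/mol and the hydrogen member's by -0.8 kcal/mol; with its sign, as the hydrogen member's barrier less the methoxycarbonyl member's, the gap reads -6.2 kcal/mol and then -5.3 kcal/mol: a move of 0.9 kcal/mol.

Among 412 counted pairs that 386 reactions of the class form, a gap moves by 0.2 kcal/mol in the median where a barrier moves by 1.7 kcal/mol (sizes alone), and by 0.5 kcal/mol or less in eight pairs of ten; where the gap is called at M06-2X/def2-TZVP, in 314 pairs, the order holds at ωB97M-V/def2-TZVP in 297, turns in none and is too close to call in 17; this pair is among those counted.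

With a further pair of the class in view, the gap at M06-2X/def2-TZVP carries over to ωB97M-V/def2-TZVP as it is, within 0.5 kcal/mol in eight cases of ten; against a gap's 0.2 kcal/mol, a barrier's own median move is 1.7 kcal/mol: twice as much or more; these numbers leave aside how near either level comes to the truth.

This pair's own move of the gap, 0.9 kcal/mol, lies beyond the 0.5 kcal/mol that covers eight cases of ten; the hydrogen member has the lower barrier at M06-2X/def2-TZVP and at ωB97M-V/def2-TZVP alike: the order holds.

How often such an estimate holds was counted on some computed cases of the class; for further cases it may hold less often.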